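`[CH:7]#[N+:6][NH-:2].O=[N+]([O-])[C:5]1=[CH:1]CCC1`

Bonds to make: C7-C5 and N2-C1, in the step `[CH:7]#[N+:6][NH-:2].O=[N+]([O-])[C:5]1=[CH:1]CCC1>>O=[N+]([O-])[C@@:5]12CCC[C@@H:1]1[NH:2][N:6]=[CH:7]2`. No bond is drawn as breaking outright: C5-C1 drops to a single bond, and C7-N6 is drawn triple on the left and double on the right. The step drawn here, read from left to right, is a 1,3-dipolar cycloaddition of a nitrile imine to an alkene.

Reading the left side, `[CH:7]#[N+:6][NH-:2]` is a chain of three heavy atoms, C7, N6, N2. C7 is a terminal carbon with one hydrogen, N6 in the middle has the formal plus charge, and N2 at the other end has one hydrogen and the formal minus charge. The partner `O=[N+]([O-])[C:5]1=[CH:1]CCC1` is a five-membered carbon ring with one double bond. That double bond is C5-C1: C5 carries the nitro group, C1 carries one hydrogen, and the other three ring atoms are methylene carbons.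

Pairing up the ends, C7 goes to C5, the carbon with the nitro group, and N2 goes to C1. The new ring runs C7, N6, N2, C1, C5 and shares C5-C1 with the old one. The right side, `O=[N+]([O-])[C@:5]12[CH:7]=[N:6][NH:2][C@H:1]1CCC2`, is therefore two fused five-membered rings, with the nitro group on C5, a hydrogen on N2, and C7-N6 as the double bond of the new ring.

What I want from the path: the place of the transition state, its height, and the order in which the two new bonds come in.

Here the level is B3LYP-D3(BJ)/def2-SVP in the gas phase, energies are told in electronic energy and a barrier is measured from the complex of the two partners, save where something else is named. Bond orders are Wiberg bond orders in the IAO basis and charges are IAO charges.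

Two distances to watch, C7-C5 and N2-C1: at 2% of the stretch of the path in which the bonds change, the electronic energy at B3LYP-D3(BJ)/def2-SVP in the gas phase is 4.8 kcal/mol above the complex of the two partners, with C7-C5 at 2.74 Å (bond order 0.05), N2-C1 at 2.60 Å (0.07).

Where does the transition state lie? The transition state lies at 33% of the stretch of the path in which the bonds change.

How high does it stand? The calculation puts the climb at a barrier of 9.2 kcal/mol at B3LYP-D3(BJ)/def2-SVP in the gas phase, in electronic energy, above the complex of the two partners. Beside it stands a barrier of 9.7 kcal/mol at ωB97M-V/def2-TZVP//B3LYP-D3(BJ)/def2-SVP in the gas phase, in electronic energy, above the complex of the two partners.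

How far have the forming bonds come at that transition state? Early or late is judged here by the bond orders: on average the two forming bonds have come 24% of their way at the transition state (early under 40%, late over 60%), which makes it early; the place on the way, in per cent of the stretch, is a second measure.

Do N2-C1 and C7-C5 change together or one after the other? Along the path N2-C1 and C7-C5 change together. The path runs in one stage.

C7 and N2 once more, at the saddle point: at 33% of the stretch of the path in which the bonds change, the electronic energy at B3LYP-D3(BJ)/def2-SVP in the gas phase is 9.2 kcal/mol above the complex of the two partners, with C7-C5 at 2.38 Å (bond order 0.21), N2-C1 at 2.29 Å (0.26).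

The point at 33% of that stretch is not the path's end: its energy stands 65.1 kcal/mol above the minimum at the product end of the path. The calculation gives a reaction energy of -55.9 kcal/mol at B3LYP-D3(BJ)/def2-SVP in the gas phase, in electronic energy, between the minima at the two ends of the path.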